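`COC(=O)C[N+:7](=[CH2:3])[O-:2].C[C:1]#[C:6]C`

How do these two molecules join into a ring, and how high is the climb on the way?

Begin with the ring of atoms in which the bonds change, C3, N7, O2, C6 and C1, five atoms in all, as they stand in this step: `COC(=O)C[N+:7](=[CH2:3])[O-:2].C[C:1]#[C:6]C>>COC(=O)C[N:7]1[CH2:3][C:1](C)=[C:6](C)[O:2]1`. The step drawn here, read from left to right, is a 1,3-dipolar cycloaddition of a nitrone to an alkyne.

Take the drawing one side at a time. On the left, N7 carries a positive charge and O2 a negative one. N7 is double-bonded to the methylene end C3 and also holds a side chain with the ester group. In the other molecule, C1 and C6 are joined by a triple bond, and each bears a methyl group. On the right, read around the ring: N7 to C3, C3 to C1, C1 to C6, C6 to O2, and O2 back to N7. The formal charges on N7 and O2 are gone, and the side chain with the ester group stays on N7, outside the ring. Two bonds form, C3-C1 and O2-C6. C3-N7 drops to a single bond, and C1-C6, drawn triple on the left, is drawn double on the right.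

Those are the structures; now the path, from the reactant end to the product end. Two conventions hold from here on. The bond orders are of Wiberg's kind, in the IAO basis and the charges are IAO charges. Unless something else is named, barriers are counted from the complex of the two partners and given in electronic energy, in the gas phase, at B3LYP-D3(BJ)/def2-SVP.

Now look at the atom pairs C3 and C1, O2 and C6. 4% into the stretch of the path in which the bonds change, the electronic energy at B3LYP-D3(BJ)/def2-SVP in the gas phase stands at 7.7 kcal/mol above the complex of the two partners; C3-C1 is 2.63 Å long (bond order 0.06), O2-C6 is 2.50 Å long (0.06).

Where does the transition state lie? The transition state is reached at 38% of the stretch of the path in which the bonds change.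

How high does it stand? The calculation finds a barrier that comes to 15.8 kcal/mol in electronic energy above the complex of the two partners at B3LYP-D3(BJ)/def2-SVP in the gas phase. Beside it stands a barrier that comes to 18.2 kcal/mol in electronic energy above the complex of the two partners at ωB97M-V/def2-TZVP//B3LYP-D3(BJ)/def2-SVP in the gas phase.

How far have the bonds come by then? Judged by how far the bond changes have come at the transition state, 30% on average (under 40% early, over 60% late), the transition state is early; the per cent of the stretch says where it lies on the way, which is another measure. The path runs in one stage.

Return to C3-C1 and O2-C6 once more. 97% into the stretch of the path in which the bonds change, the electronic energy at B3LYP-D3(BJ)/def2-SVP in the gas phase stands at 32.2 kcal/mol below the complex of the two partners; C3-C1 is 1.55 Å long (bond order 0.96), O2-C6 is 1.51 Å long (0.92). The point at 97% of that stretch is not the path's end: its energy stands 11.5 kcal/mol above the minimum at the product end of the path. The step as drawn has a reaction energy that comes to -43.7 kcal/mol in electronic energy between the minima at the two ends of the path at B3LYP-D3(BJ)/def2-SVP in the gas phase.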